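A forecast for this step starts from a limited view. The forecaster could see the structures, the bonds that change, the level, the medium and what was asked of it. It could see no number of the calculation: no energy, no length and no bond order.

The step as drawn is `C[c:8]1[n:2][n:9][n:5](-c2ccccc2-c2ccc(Cl)cc2)[n:4]1>>C[C:8]#[N+:4][N-:5]c1ccccc1-c1ccc(Cl)cc1.[N:2]#[N:9]`. The reactant holds a five-membered ring of one carbon and four nitrogens, with C8, N2, N9, N5 and N4 in that order around it. C8 carries a methyl group. N5 carries a phenyl ring, and the ring position next to that attachment bears a second phenyl ring with a chlorine on it. Two ring bonds must break, C8-N2 and N5-N9. N2 and N9 end up as dinitrogen, while C8, N4 and N5 remain in the other product. That product is drawn with a triple bond between C8 and N4, a positive charge on N4 and a negative charge on N5.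

The step drawn here, read from left to right, is a loss of dinitrogen from a 2-substituted tetrazole to a nitrile imine.

The forecaster reasoned that the ring would lose its stabilisation before the triple bond of dinitrogen had formed, and that this should make the step costly. The forecaster inferred a figure for the barrier from that cost. The forecaster assumed that the reaction would cost enthalpy and that the release of a gas would help through entropy. The forecaster judged that the transition state should therefore sit around the middle of the path. The forecaster reasoned that N5 would take up negative charge as its bond to N9 lengthened, and that the attached phenyl ring could spread that charge. The forecaster expected both breaking bonds to be stretched at the transition state, and it thought each would have a length of its own.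

The calculation now takes up these questions in turn. What follows is free energy (low modes after Grimme, 1 M) at ωB97M-V/def2-TZVP on geometries from B3LYP-D3(BJ)/def2-SVP in the gas phase, with each barrier counted from the reactant at its lowest located minimum, wherever nothing else is named. The energy balance between the two sides comes out as a 6.4 kcal/mol reaction energy at ωB97M-V/def2-TZVP//B3LYP-D3(BJ)/def2-SVP in the gas phase, in free energy (low modes after Grimme, 1 M), between the separate, relaxed molecules of the two sides. The saddle point between those two sides is the next thing to locate on the energy scale. One set of structures, the saddle point and the minima on both sides as optimised at B3LYP-D3(BJ)/def2-SVP, gives a barrier in free energy (low modes after Grimme, 1 M) above the reactant at its lowest located minimum in the gas phase of 32.4 kcal/mol at B3LYP-D3(BJ)/def2-SVP, 31.8 kcal/mol at B3LYP-D3(BJ)/6-31G(d), 40.6 kcal/mol at PBE0-D3(BJ)/def2-SVP, 40.6 kcal/mol at ωB97X-D/6-311+G(d,p) and 41.1 kcal/mol at ωB97M-V/def2-TZVP. The blind forecast of 38.0 kcal/mol for the barrier in free energy (low modes after Grimme, 1 M) above the reactant at its lowest located minimum at ωB97M-V/def2-TZVP//B3LYP-D3(BJ)/def2-SVP in the gas phase proved 3.1 kcal/mol too low.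

Turning to the geometry, the path runs in one stage. The ring of the reactant has C8-N2 at 1.36 Å at the reactant end of the path. The saddle point has C8-N2 at 1.78 Å at the transition state. The forecast of 2.10 Å for C8-N2 proved 0.32 Å too long.

The other breaking bond appears in the ring as N5-N9 at 1.33 Å at the reactant end of the path. The optimised saddle point then has N5-N9 at 2.19 Å at the transition state. The forecast of 1.95 Å for N5-N9 proved 0.24 Å too short.

Bond orders put the same structure on a different scale. The bond orders are of Wiberg's kind, in the IAO basis and the charges are IAO charges, at B3LYP-D3(BJ)/def2-SVP. For the two breaking bonds, the calculation assigns C8-N2 with a bond order of 0.54 at the transition state and N5-N9 with a bond order of 0.31. The drawn products give C8 and N4 a triple bond, and N9 and N2 as well. For these two pairs, the saddle point has C8-N4 with a bond order of 1.91 at the transition state and N9-N2 with a bond order of 2.51.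

How far each breaking bond has travelled is the remaining matter. Here C8-N2 stands at 60% of its change in bond order, and N5-N9 stands at 76% of its change in bond order. On average the two breaking bonds stand at 68% of their change in bond order. As for the place of the saddle point along the path, the blind forecast that the transition state would be central does not hold: the transition state is late.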